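The forecaster had the drawn structures, the bonds that change, the level and the medium, and it had no number of the calculation. The reaction it could see is this: `C=C/[CH:7]=[N+:8](/C)[CH2-:2].CCOC[C:6]#[CH:3]>>C=C[C@@H:7]1[N:8](C)[CH2:2][C:6](COCC)=[CH:3]1`.

As drawn, from left to right, this step is a 1,3-dipolar cycloaddition of an azomethine ylide to an alkyne. Partner A is `C=C/[CH:7]=[N+:8](\[CH2-:2])C`, which bears C2, C7 and N8, and partner B is `[CH:3]#[C:6]COCC`, which bears C3 and C6. In the drawing, N8 carries a methyl group, C7 carries the vinyl group, and C2 is a bare methylene end. C3 is the terminal alkyne carbon, and C6 carries the ethoxymethyl group. Two bonds form, C7-C3 and C2-C6, and the product has a five-membered ring of N8, C2, C6, C3 and C7. In the product C3-C6 is drawn as a double bond, and C7-N8 drops to a single bond.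

How long should the forming bonds be at the transition state? The forecaster reasoned that C2 would be the more nucleophilic end, since the negative charge would sit mainly on the methylene. It expected the vinyl group to delocalise charge away from C7. From this the forecaster concluded that C2-C6 would be the shorter forming bond and C7-C3 the longer one.

What should the transition state look like? The forecaster argued that forming two sigma bonds and a ring should be strongly exothermic. It pictured both forming bonds as still long at that point. It judged the transition state to be central.

How high should the climb be? To the forecaster the alkyne would be essentially unactivated. It thought conjugation with the vinyl group should stabilise the dipole. The forecaster inferred its figure for the barrier from these two points.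

The calculation locates the transition state with a single imaginary frequency of 300i cm-1, and the path has a single stage. The optimised structure has a C7-C3 distance of 2.50 Å at the transition state. The forecast of 2.45 Å for C7-C3 turned out 0.05 Å too short, which counts as a hit. The other forming bond comes with a C2-C6 distance of 2.39 Å. The forecast of 2.20 Å for C2-C6 turned out 0.19 Å too short. For scale, the closed ring has a C7-C3 distance of 1.51 Å at the product end of the path and a C2-C6 distance of 1.51 Å.

The next question needs a convention: bond orders are Wiberg bond orders in the IAO basis and charges are IAO charges, at B3LYP-D3(BJ)/def2-SVP. How far have the new bonds come at the transition state? The structure shows C7-C3 with a bond order of 0.20 at the transition state and C2-C6 with a bond order of 0.23. Measured along the path, C7-C3 has made 18% of its change in bond order, and C2-C6 has made 22% of its change in bond order. The two forming bonds have made 20% of their change in bond order on average. The blind forecast that the transition state would be central does not hold: the saddle point is early.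

How evenly do the two new bonds share the work? C2-C6 and C7-C3 are about equally far along at the transition state, with a synchronicity of 0.92 at the transition state. Turning to the motion itself, C7-C3 makes up 43% of the stretching of the two forming bonds in the imaginary mode, and C2-C6 makes up 57% of the stretching of the two forming bonds in the imaginary mode. Among the bonds that the partners bring, the structure holds C7-N8 with a bond order of 1.28 at the transition state, C3-C6 with a bond order of 2.60 and N8-C2 with a bond order of 1.33.

Which pair of frontier orbitals lies closer? The gap from the HOMO of partner A to the LUMO of partner B at B3LYP-D3(BJ)/def2-SVP, 4.8 eV, is smaller than the gap from the HOMO of partner B to the LUMO of partner A at B3LYP-D3(BJ)/def2-SVP, 6.3 eV.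

What does the shape of the transition state cost? The energies need a frame: unless the sentence names something else, read every energy as electronic energy at PBE0-D3(BJ)/def2-TZVP on geometries from B3LYP-D3(BJ)/def2-SVP in the gas phase and every barrier as measured from the complex of the two partners. Bending each partner into place costs energy: the electronic distortion energy of partner B at B3LYP-D3(BJ)/def2-SVP in the gas phase, 7.4 kcal/mol, is larger than that of partner A, 6.3 kcal/mol. Set against that is an electronic interaction energy of -14.6 kcal/mol between the two distorted partners at the transition state at B3LYP-D3(BJ)/def2-SVP in the gas phase.

How much energy does the whole step release? The calculation arrives at a reaction energy of -77.4 kcal/mol at PBE0-D3(BJ)/def2-TZVP//B3LYP-D3(BJ)/def2-SVP in the gas phase, in electronic energy, between the minima at the two ends of the path.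

And the climb itself? In the calculation, the barrier in electronic energy above the complex of the two partners in the gas phase, always with the saddle point and the minima on both sides as optimised at B3LYP-D3(BJ)/def2-SVP, comes to 4.2 kcal/mol at B3LYP-D3(BJ)/def2-SVP, 3.4 kcal/mol at B3LYP-D3(BJ)/6-31G(d), 2.6 kcal/mol at PBE0-D3(BJ)/def2-SVP, 4.9 kcal/mol at ωB97M-V/def2-TZVP and 3.6 kcal/mol at PBE0-D3(BJ)/def2-TZVP. The blind forecast of 13.0 kcal/mol for the barrier in electronic energy above the complex of the two partners at PBE0-D3(BJ)/def2-TZVP//B3LYP-D3(BJ)/def2-SVP in the gas phase turned out 9.4 kcal/mol too high.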